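Let us start with what is drawn. The first molecule, `CC(=O)[C:8]#[N+:5][O-:3]`, is a linear three-atom unit C8, N5, O3, with a formal positive charge on N5 and a negative one on O3; an acetyl group sits on C8. The second, `[CH2:1]=[CH:2]B(OC)OC`, has a double bond between C2 and C1. C2 carries the boron with its two methoxy groups, and C1 is a plain methylene end. In the product `COB(OC)[C@@H:2]1[CH2:1][O:3][N:5]=[C:8]1C(C)=O` the bond C8-C2 forms and the bond O3-C1 forms. That puts the boron-bearing carbon next to the acetyl-bearing carbon in the new ring.

What would one expect for the height of the saddle point? The forecaster reasoned that both partners are electron-poor and should therefore be an indifferent electronic pair. It thought that such a dipole is intrinsically reactive and cheap to distort, and that the acetyl group should stabilise what develops at C8. One would then expect a barrier somewhat below that of an unadorned pair. For the reaction energy, the forecaster argued that trading two pi bonds for two sigma bonds should outweigh everything else. It expected the remaining carbon-nitrogen double bond to stay conjugated with the acetyl group, and it thought that the conjugation given up would trim the release only slightly.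

Now we need a convention: what follows is electronic energy at ωB97M-V/def2-TZVP on geometries from B3LYP-D3(BJ)/def2-SVP in the gas phase wherever nothing else is named, with each barrier counted from the separated molecules. For this five-atom ring of reacting atoms we get a 6.1 kcal/mol barrier in electronic energy above the separated molecules at ωB97M-V/def2-TZVP//B3LYP-D3(BJ)/def2-SVP in the gas phase. On the height, the blind forecast of 11.0 kcal/mol for the barrier in electronic energy above the separated molecules at ωB97M-V/def2-TZVP//B3LYP-D3(BJ)/def2-SVP in the gas phase was 4.9 kcal/mol too high. The blind forecast of -48.0 kcal/mol for the reaction energy in electronic energy between the separate, relaxed molecules of the two sides at ωB97M-V/def2-TZVP//B3LYP-D3(BJ)/def2-SVP in the gas phase was 7.8 kcal/mol too high.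

That is one way of quoting the same saddle point, and we walk on from there. With the vibrations' lowest levels included, going from electronic energy to electronic energy with zero-point energy at B3LYP-D3(BJ)/def2-SVP in the gas phase moves the barrier, counted from the separated molecules, by 0.8 kcal/mol, which counts as about the same. One kind further, going from electronic energy to enthalpy at B3LYP-D3(BJ)/def2-SVP in the gas phase moves the barrier, counted from the separated molecules, by 0.4 kcal/mol, which counts as about the same. Then comes the free energy, where going from electronic energy to free energy (harmonic, 1 atm) at B3LYP-D3(BJ)/def2-SVP in the gas phase raises the barrier, counted from the separated molecules, by 14.0 kcal/mol. The treatment after Grimme lets the entropy of each vibration lie between that of a harmonic oscillator and that of a free rotor, closer to the rotor the softer the vibration, while zero-point energy and enthalpy stay harmonic. With it we write down a 20.8 kcal/mol barrier in free energy (low modes after Grimme, 1 atm) above the separated molecules at ωB97M-V/def2-TZVP//B3LYP-D3(BJ)/def2-SVP in the gas phase. Last comes the standard state, and back with harmonic modes the board shows an 18.3 kcal/mol barrier in free energy (harmonic, 1 M) above the separated molecules at ωB97M-V/def2-TZVP//B3LYP-D3(BJ)/def2-SVP in the gas phase.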